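I begin at the reactant end of the path, with every bond as drawn. The reaction is `FC(F)(F)OC[C@:7]1([F:9])[N:3]=[N:1]1>>FC(F)(F)OC[C:7][F:9].[N:3]#[N:1]`. I read the left side atom by atom. C7, N3 and N1 form a three-membered ring. N3 and N1 are joined by a double bond. C7 holds each of the two nitrogens by a single bond. C7 also carries F9. Its fourth bond goes to a methylene carbon in the side chain. That methylene leads to an oxygen, and the oxygen holds a trifluoromethyl group.

Now the right side. I see two species. One is the chain again, ending in C7 with F9 on it. C7 has two bonds there, one to F9 and one to the methylene. The other species is N3 and N1 alone, drawn with a triple bond between them.

As drawn, from left to right, this step is a loss of dinitrogen from a diazirine to a carbene.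

I take stock of what has to go. C7-N3 breaks. C7-N1 breaks. Those are the two bonds that break, and both start at C7. The side chain and its trifluoromethyl group are drawn alike on both sides of the arrow. No new bond appears between atoms that were apart.

I need my terms fixed for the walk. The setting, unless another is named: electronic energy, B3LYP-D3(BJ)/def2-SVP, the gas phase, with a barrier measured from the minimum at the reactant end of the path. Charges are IAO charges and bond orders are Wiberg bond orders in the IAO basis.

Where does the transition state lie? The transition state is reached at 34% of the stretch of the path in which the bonds change. I stop there and look at the two bonds from C7, C7-N3 and C7-N1. Once 34% of the stretch of the path in which the bonds change lies behind, the electronic energy at B3LYP-D3(BJ)/def2-SVP in the gas phase has come to 33.7 kcal/mol above the minimum at the reactant end of the path; C7-N3 measures 2.01 Å (bond order 0.52), C7-N1 measures 1.72 Å (0.66).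

How high is that climb? The calculation comes to a 33.7 kcal/mol barrier at B3LYP-D3(BJ)/def2-SVP in the gas phase, in electronic energy, above the minimum at the reactant end of the path. Beside it stands a 33.7 kcal/mol barrier at ωB97M-V/def2-TZVP//B3LYP-D3(BJ)/def2-SVP in the gas phase, in electronic energy, above the minimum at the reactant end of the path.

Is this transition state early or late? At the transition state the two breaking bonds stand, on average, at 39% of their change in bond order; under 40% counts as early and over 60% as late, so it is early; the per cent of the stretch measures something else, the place on the way.

I commit to that and walk on with C7 in view. Along the path the bonds change in one stage. I turn once more to C7-N3 and C7-N1. Once 96% of the stretch of the path in which the bonds change lies behind, the electronic energy at B3LYP-D3(BJ)/def2-SVP in the gas phase has come to 16.0 kcal/mol above the minimum at the reactant end of the path; C7-N3 measures 2.72 Å (bond order 0.04), C7-N1 measures 2.48 Å (0.07). From the point at 96% of that stretch the energy has 6.6 kcal/mol yet to fall to the minimum at the product end of the path. For the whole step I get a 9.4 kcal/mol reaction energy at B3LYP-D3(BJ)/def2-SVP in the gas phase, in electronic energy, between the minima at the two ends of the path.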